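`[Pd+:2]<-1<-2(<-[P:6](c3c(cccc3)[P:5]1(C)C)(C)C)([c:3]1c(OC)ccc(-c3c(C#N)c(=O)n(CCC(C)C)cc3)c1)<-[CH2:4]=[CH:1]2C#N`

A: Next to the metal sit a carbon of an aryl ring, an alkene and phosphorus atoms. Pd2 is bonded to C3 of that ring, and the carbon beside C3 bears a methoxy group.

B: Further round the same ring hangs a pyridone, with a nitrile beside its carbonyl and an isopentyl group on its nitrogen. The alkene is C1-C4, with the nitrile on C1 and a terminal methylene at C4.

A: Here is the whole step: `[Pd+:2]<-1<-2(<-[P:6](c3c(cccc3)[P:5]1(C)C)(C)C)([c:3]1c(OC)ccc(-c3c(C#N)c(=O)n(CCC(C)C)cc3)c1)<-[CH2:4]=[CH:1]2C#N>>[Pd+:2]<-12<-3(<-[P:5](C)(c4c(cccc4)[P:6]1(C)C)C)<-[cH]1[c:3]3(c(OC)ccc1-c1ccn(CCC(C)C)c(c1C#N)=O)[CH2:4][C@H:1]2C#N`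

B: The drawing shows an insertion of an alkene into a bond between cationic palladium and an aryl carbon.

A: Which atoms take part?

B: As drawn, C3-C4 forms, Pd2-C4 breaks, C1-C4 drops to a single bond and Pd2-C3 loosens.

A: And the phosphorus atoms, P5 and P6?

B: In the starting complex Pd2 bears bis(dimethylphosphino)benzene.

A: Both geometries and energies come from OrbMol v2, which is a neural network potential.

B: The drawing gives no places around the metal. How do the groups stand around Pd2?

A: At the start C3 stands across Pd2 from P6, at the end C1 from P5, and no rearranged form was examined.

B: And how does the alkene lie at the start?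

A: At the start the alkene already lies in the plane of the other ligands, and the cost of turning it from an upright form is not counted.

B: What becomes of the aryl ring at the end, once C3 carries C4?

A: At the end the ring that moved is held side-on by Pd2, through C3 and a neighbouring carbon, drawn as two arrows.

B: How far has the new bond come at the saddle?

A: At the transition state C3-C4 comes to 2.02 Å; it is 2.66 Å in the reactant form and 1.52 Å in the product form.

B: What does the metal do with its carbons meanwhile?

A: Pd2-C3 runs from 2.07 Å in the reactant form to 2.13 Å at the transition state. Pd2-C4 is 2.37 Å in the reactant form, 2.37 Å in the transition state and 2.68 Å in the product form.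

B: Which carbon does Pd2 hold on to in the end?

A: Pd2-C1 moves from 2.14 Å in the transition structure to 2.08 Å in the product form.

B: And what happens to the old alkene bond?

A: C1-C4 measures 1.43 Å at the saddle point, against 1.36 Å in the reactant form and 1.53 Å in the product form.

B: Do the phosphorus atoms take part too?

A: In the reactant form Pd2-P6 is 2.35 Å, at the saddle point 2.28 Å, in the product form 2.24 Å. Pd2-P5 moves from 2.24 Å through 2.28 Å in the transition structure to 2.33 Å.

B: Now the energies. What stands behind them?

A: OrbMol v2 was fitted to ωB97M-V/def2-TZVPD; a small network trained at that level on similar steps corrected its electronic energies.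

B: What charge does the system carry?

A: The complex carries one positive charge in all, and the counterion was left out.

B: Energies are gas-phase electronic energy, counted from the first minimum, except where stated.

A: The path from C3 on the metal to the new carbon-carbon bond crosses a saddle point 9.2 kcal/mol above the start in electronic energy.

B: One initial conformer stands behind the barrier.

A: The same crossing carries a free energy barrier of 9.4 kcal/mol at 298 K and one atmosphere (low modes treated after Grimme).

B: The correction enters the electronic energy only, and the thermal terms are the potential's own.

A: And where does the step finish?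

B: The second minimum sits 14.1 kcal/mol below the first in electronic energy. In free energy at 298 K, end minus start is -12.9 kcal/mol.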